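`N#CC[N:2]=[N+:5]=[N-:1].C1CC1[C:9]#[CH:8]`

N2-C9 and N1-C8 are the two bonds to be made in `N#CC[N:2]=[N+:5]=[N-:1].C1CC1[C:9]#[CH:8]>>N#CC[n:2]1[n:5][n:1][cH:8][c:9]1C1CC1`. As drawn, from left to right, this step is a 1,3-dipolar cycloaddition of an azide to an alkyne.

What are the two molecules? `N#CC[N:2]=[N+:5]=[N-:1]` is an azide, a chain of three nitrogens with N5 at the centre, bearing a formal positive charge, and N1 at one end, bearing a formal negative charge. N2, at the other end, carries a methylene group, and that methylene carries a cyano group. `[CH:8]#[C:9]C1CC1` is a terminal alkyne: C8 bears a hydrogen, and C9 bears a cyclopropyl ring.

Which end meets which? N2, with its methylene group, bonds to C9, the carbon with the cyclopropyl ring. N1, which bears no substituent, bonds to C8, the carbon with the hydrogen. The drawing has no bond that breaks.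

What does the product look like? `N#CC[n:2]1[n:5][n:1][cH:8][c:9]1C1CC1` is a triazole, a five-membered ring running N2, N5, N1, C8, C9, and it carries no formal charges. The two substituents stand on neighbouring ring atoms, N2 and C9. C9-C8, drawn triple in the alkyne, is now a ring bond.

As its zero a barrier has the separated molecules; every structure stays as optimised in the gas phase; a solvent model changes the energy alone; the level is B3LYP-D3(BJ)/def2-SVP throughout, and the kind of energy is electronic. For this step the calculation gives a barrier of 12.0 kcal/mol in the gas phase and of 14.3 kcal/mol in a conductor-like polarizable continuum model of acetonitrile; that makes a shift of +2.3 kcal/mol. Across the 486 steps counted in this class, a median shift of +2.0 kcal/mol is found, and a span of +1.0 kcal/mol to +3.1 kcal/mol for eight of ten; this step, itself counted, lies within that span. When a further step of the class is taken up, add 2.0 kcal/mol to its barrier in the gas phase to estimate the one in the conductor-like model of acetonitrile, the margin being 1.1 kcal/mol (so far does the span reach from its median); the margin speaks of the shift alone and leaves open whether the continuum model is right; the margin of this class is larger than half of its median shift (1.1 kcal/mol against 2.0 kcal/mol): in eight of ten counted steps the barrier shifts the same way, by +1.0 kcal/mol at one end and +3.1 kcal/mol at the other. This step's barrier by the rule is 12.0 kcal/mol plus 2.0 kcal/mol, which is 14.0 kcal/mol, and the calculation in the conductor-like model of acetonitrile has 14.3 kcal/mol, a distance of 0.3 kcal/mol, inside the margin; had nothing been added, 2.3 kcal/mol would lie between the two.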